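Question: what does the step `COC(=O)[c:7]1[n:1][n:8][cH:2][n:11][n:6]1.c1cncc([C:3]#[CH:9])c1>>COC(=O)[C@@:7]12[N:1]=[N:8][C@@H:2]([N:11]=[N:6]1)[CH:9]=[C:3]2c1cccnc1` build from its two molecules, and which bonds between which atoms differ on its two sides?

The methyl ester group sits on C7 of `COC(=O)[c:7]1[n:1][n:8][cH:2][n:11][n:6]1`, and a hydrogen sits on C2, the ring carbon across from it. The pyridine ring sits on C3 of `[CH:9]#[C:3]c1cccnc1`, and a hydrogen sits on C9, the terminal alkyne carbon. The step drawn here, read from left to right, is a Diels-Alder reaction of an azine with an alkyne.

The azine is a six-membered ring of four nitrogen atoms and two carbon atoms, with a pair of adjacent nitrogens on each side between the carbons. The alkyne is a pyridine with an ethynyl group on the ring carbon two atoms along from the nitrogen. The product `COC(=O)[C@]12N=N[C@H](C=C1c1cccnc1)N=N2` is one molecule that holds every atom of both reactants.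

Two bonds form: C7-C3 and C2-C9. C7-C3 joins the carbon with the ester group to the carbon with the pyridine ring, and C2-C9 joins the two carbons that carry hydrogen. No bond drawn on the left is gone on the right. C7-N1, C7-N6, N8-C2 and N11-C2 each drop to a single bond, while N1-N8 and N6-N11 each rise to a double bond. C3-C9, a triple bond on the left, is drawn as a double bond on the right. C7 and C2 are the bridgehead atoms of the product, and the units N1-N8, N6-N11 and C3-C9 span them. Both bridgeheads are drawn as stereocentres.

In this class two molecules become one; the geometries, the harmonic frequencies and the energies all come from one level, B3LYP-D3(BJ)/def2-SVP in the gas phase; a reaction energy here is the product side's energy less the reactant side's, taken between the separate, relaxed molecules of the two sides. This step has an electronic reaction energy of -42.1 kcal/mol; with zero-point energy it stands at -39.0 kcal/mol: a correction of +3.1 kcal/mol. Zero-point energy is what vibrations hold even at absolute zero, and the correction is its change from the reactant side to the product side; one molecule made from two has more vibrations than the two had together. Across all classes, over 30,156 computed steps in which two molecules become one (none larger than 28 non-hydrogen atoms), +4.5 kcal/mol is the median correction, and from +3.4 kcal/mol to +5.6 kcal/mol lie four in five; a step of an unknown class can go by the rule by the count of molecules: add 4.5 kcal/mol to its electronic reaction energy, with a margin of 1.1 kcal/mol. That margin comes from the classes counted, most of them cycloadditions, and holds less often outside them. Taken by itself, this class has 182 counted steps with a median correction of +3.5 kcal/mol, and +3.0 kcal/mol to +3.9 kcal/mol holds four in five; the step told here stands inside that range. For a further step of the class: add 3.5 kcal/mol to its electronic reaction energy to obtain the one with zero-point energy; margin 0.5 kcal/mol, and at least four in five of the counted corrections lie that near the median; such a margin covers the correction alone and says nothing of how accurate either reaction energy is. Worked on this step, the rule by the count of molecules gives -37.6 kcal/mol; the calculation has -39.0 kcal/mol; the two lie 1.4 kcal/mol apart, outside the count's margin of 1.1 kcal/mol. The class's rule, worked likewise: -42.1 kcal/mol plus 3.5 kcal/mol gives -38.6 kcal/mol, and that lies 0.4 kcal/mol from the computed -39.0 kcal/mol, inside the class's margin of 0.5 kcal/mol; here the class's rule comes nearer.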